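`CO[c:1]1c(=O)o[cH:7][cH:3][cH:4]1.CO[C:2]#[C:6]C>>CO[C@:1]12C(=O)O[C@H:7]([CH:3]=[CH:4]1)[C:2](OC)=[C:6]2C`

`O=c1o[cH:7][cH:3][cH:4][c:1]1C(F)(F)F.CO[C:2]#[C:6]C>>CO[C:2]1=[C:6](C)[C@:1]2(C(F)(F)F)C(=O)O[C@H:7]1[CH:3]=[CH:4]2`

One class holds both reactions shown: taken from left to right as drawn, either one is a Diels-Alder reaction of a 2-pyrone with an alkyne.

One group is the whole change: on C1 of the pyrone, the methoxy member has a methoxy group and the trifluoromethyl member a trifluoromethyl group. Left-hand side, in both members: that substituted pyrone, a six-membered ring with one ring oxygen and a carbonyl carbon, plus the alkyne, with a methoxy group on C2 and a methyl group on C6. Careful: the alkyne also carries a methoxy group, and that one is common to both members. Right-hand side: one bicyclic molecule with bridgeheads C1 and C7, joined by three two-atom bridges: the carbonyl carbon with the ring oxygen, C4-C3, and C6-C2.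

New on the right-hand side are C1-C6 and C7-C2, the two bonds that form, the same pair in both members. No atom pair loses its bond altogether. C1-C4 and C3-C7 are double on the left-hand side as drawn and single on the right-hand side; C4-C3 is single on the left-hand side and double on the right-hand side; C6-C2 is triple on the left-hand side and double on the right-hand side.

The changed group sits directly on C1 on each side, an atom whose bonds change. On the left-hand side C1 is a ring carbon of C1-C4; on the right-hand side it is the bridgehead that carries C1-C6.

Both reaction energies are defined alike: the difference between the separate, relaxed molecules of the two sides, with the left-hand side subtracted; lower means further towards the negative; at 1.0 kcal/mol or less apart, two reaction energies are too close to call; in the solvent model no structure is relaxed again: reactants and products stand as optimised in the gas phase; the reaction energies compared are electronic ones, from the single level B3LYP-D3(BJ)/def2-SVP.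

The reaction energies in the gas phase are -39.4 kcal/mol (the methoxy member) and -42.4 kcal/mol (the trifluoromethyl member): a difference of 3.0 kcal/mol, and the trifluoromethyl member lies lower.

In a conductor-like polarizable continuum model of toluene the methoxy member shows a reaction energy of -37.3 kcal/mol, the trifluoromethyl member one of -40.9 kcal/mol: the trifluoromethyl member is lower in reaction energy by 3.6 kcal/mol.

Subtracting the methoxy member's reaction energy from the trifluoromethyl member's gives the energy of a formal exchange: the trifluoromethyl member's reaction forwards, the methoxy member's backwards.

Between the gas phase and the conductor-like model of toluene the shifts in reaction energy are +2.1 kcal/mol for the methoxy member, +1.5 kcal/mol for the trifluoromethyl member; the difference between the two changes by 0.6 kcal/mol, from -3.0 kcal/mol to -3.6 kcal/mol.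

From 315 reactions of this class 533 pairs were formed and counted: a reaction energy shifts by 1.1 kcal/mol in the median, a difference by 0.3 kcal/mol (sizes only); eight in ten differences change by 0.5 kcal/mol at most; ranking is possible in the gas phase for 414 pairs: in the conductor-like model of toluene the ranking comes out the same in 395, opposite in none, too close to call in 19; this pair was itself counted.

Given a further pair from this class, the difference in the gas phase serves as the estimate in the conductor-like model of toluene, to within 0.5 kcal/mol eight times out of ten; the ranking is kept in 395 of 414 ranked pairs; the 0.3 kcal/mol of a difference compares with 1.1 kcal/mol for a reaction energy on its own: at least double; the counts compare one setting with the other and give no verdict on the continuum model.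

For this pair the rule is off by 0.6 kcal/mol, a miss outside the 0.5 kcal/mol that covers eight pairs in ten; the ranking is the same both times: the trifluoromethyl member lies lower in the gas phase and in the conductor-like model of toluene.

How often such an estimate holds was counted on some computed cases of the class; for further cases it may hold less often.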